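`CO[c:9]1[cH:7][cH:4]o[cH:8]1.FC(F)(F)[CH:2]=[O:5]`

Let us start with the ring of atoms in which the bonds change, and walk round it on the board: C8, C9, C7, C4, O5, C2, and back to C8. At the saddle point these reacting atoms form a ring of six, and the approach is endo. Four of the atoms come from the methoxyfuran `CO[c:9]1[cH:7][cH:4]o[cH:8]1`, where the methoxy group stands on C9 and the ring oxygen joins C4 to C8. The other two are the carbonyl carbon and oxygen of the aldehyde `FC(F)(F)[CH:2]=[O:5]`, with the trifluoromethyl group on C2.

What has to happen is plain from the drawings. C8-C2 forms and C4-O5 forms. C2-O5 drops to a single bond. Between C9 and C7 we now draw a double bond in the product `CO[C:9]1=[CH:7][C@@H:4]2O[C@H:8]1[C@H:2](C(F)(F)F)[O:5]2`, and the old furan oxygen bridges C4 and C8 across the new bicycle.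

Now the questions that the drawings leave open. How high is the saddle point above the two molecules? What does the step give back? And how does the number we write down depend on the level that we name beside it?

We need a convention before any energy goes on the board: the level is B3LYP-D3(BJ)/def2-SVP in the gas phase and the energies are given in electronic energy, unless something else is named; a barrier is counted from the separated molecules. All structures were optimised there, and every other level is a single point on those structures.

At the geometry's own level we find a 5.8 kcal/mol barrier in electronic energy above the separated molecules at B3LYP-D3(BJ)/def2-SVP in the gas phase. For the step as a whole the calculation gives a -8.8 kcal/mol reaction energy in electronic energy between the separate, relaxed molecules of the two sides at B3LYP-D3(BJ)/def2-SVP in the gas phase.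

We take the relatives by name. With the same functional and dispersion term and the triple-zeta basis we get a 10.5 kcal/mol barrier in electronic energy above the separated molecules at B3LYP-D3(BJ)/def2-TZVP//B3LYP-D3(BJ)/def2-SVP in the gas phase, beside a -3.0 kcal/mol reaction energy in electronic energy between the separate, relaxed molecules of the two sides at B3LYP-D3(BJ)/def2-TZVP//B3LYP-D3(BJ)/def2-SVP in the gas phase. As for the shift, in electronic energy in the gas phase, the change from B3LYP-D3(BJ)/def2-SVP to B3LYP-D3(BJ)/def2-TZVP//B3LYP-D3(BJ)/def2-SVP raises the barrier, counted from the separated molecules, by 4.7 kcal/mol.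

Next on the board is an 11.5 kcal/mol barrier in electronic energy above the separated molecules at B3LYP/6-31G(d)//B3LYP-D3(BJ)/def2-SVP in the gas phase, with a -4.2 kcal/mol reaction energy in electronic energy between the separate, relaxed molecules of the two sides at B3LYP/6-31G(d)//B3LYP-D3(BJ)/def2-SVP in the gas phase. Against our starting number, in electronic energy in the gas phase, the change from B3LYP-D3(BJ)/def2-SVP to B3LYP/6-31G(d)//B3LYP-D3(BJ)/def2-SVP raises the barrier, counted from the separated molecules, by 5.7 kcal/mol.

We keep that basis and change the functional, which yields a 5.2 kcal/mol barrier in electronic energy above the separated molecules at M06-2X/6-31G(d)//B3LYP-D3(BJ)/def2-SVP in the gas phase, along with a -16.8 kcal/mol reaction energy in electronic energy between the separate, relaxed molecules of the two sides at M06-2X/6-31G(d)//B3LYP-D3(BJ)/def2-SVP in the gas phase. Here in electronic energy in the gas phase, the change from B3LYP-D3(BJ)/def2-SVP to M06-2X/6-31G(d)//B3LYP-D3(BJ)/def2-SVP moves the barrier, counted from the separated molecules, by 0.7 kcal/mol, which counts as about the same.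

Two range-separated levels remain. One of them returns a 9.1 kcal/mol barrier in electronic energy above the separated molecules at ωB97X-D/6-311+G(d,p)//B3LYP-D3(BJ)/def2-SVP in the gas phase and a -9.8 kcal/mol reaction energy in electronic energy between the separate, relaxed molecules of the two sides at ωB97X-D/6-311+G(d,p)//B3LYP-D3(BJ)/def2-SVP in the gas phase. For it, in electronic energy in the gas phase, the change from B3LYP-D3(BJ)/def2-SVP to ωB97X-D/6-311+G(d,p)//B3LYP-D3(BJ)/def2-SVP raises the barrier, counted from the separated molecules, by 3.2 kcal/mol. The other comes out with an 8.5 kcal/mol barrier in electronic energy above the separated molecules at ωB97M-V/def2-TZVP//B3LYP-D3(BJ)/def2-SVP in the gas phase and a -12.2 kcal/mol reaction energy in electronic energy between the separate, relaxed molecules of the two sides at ωB97M-V/def2-TZVP//B3LYP-D3(BJ)/def2-SVP in the gas phase. And for the shift, in electronic energy in the gas phase, the change from B3LYP-D3(BJ)/def2-SVP to ωB97M-V/def2-TZVP//B3LYP-D3(BJ)/def2-SVP raises the barrier, counted from the separated molecules, by 2.7 kcal/mol.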